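`COC(=O)C[C:9]1=[CH:4][N:1](C(C)=O)[CH2:7]1`

The bond that has to break is N1-C7, in the step `COC(=O)C[C:9]1=[CH:4][N:1](C(C)=O)[CH2:7]1>>COC(=O)C[C:9](/[CH:4]=[N:1]/C(C)=O)=[CH2:7]`. Around it, N1-C4 rises to a double bond, C9-C7 rises to a double bond, and C4-C9 drops to a single bond.

As drawn, from left to right, this step is a ring opening of N-acyl-2-azetines to N-acyl-1-azadienes.

Which parts of the molecule stay as they are? The acetyl group stays on N1, and the side chain with the ester group stays on C9. The reactant `COC(=O)C[C:9]1=[CH:4][N:1](C(C)=O)[CH2:7]1` holds a four-membered ring, and the product `[CH2:7]=[C:9](/[CH:4]=[N:1]/C(C)=O)CC(=O)OC` holds none. C7 ends as a methylene end.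

Three questions are open. How high is the saddle point between these two structures? How does the quoted height change with the kind of energy and with the level of theory? And where does the step lead?

Take the height first. For what comes next, the level is ωB97M-V/def2-TZVP//B3LYP-D3(BJ)/def2-SVP in the gas phase, the energies are given in electronic energy and a barrier is counted from the reactant at its lowest located minimum, unless something else is named. Opening the ring meets a barrier that comes to 38.0 kcal/mol above the reactant at its lowest located minimum, in electronic energy at ωB97M-V/def2-TZVP//B3LYP-D3(BJ)/def2-SVP in the gas phase.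

What becomes of that number when the bare electronic energy gives way to other kinds of energy? With zero-point energy in the count, the step shows a barrier that comes to 36.2 kcal/mol above the reactant at its lowest located minimum, in electronic energy with zero-point energy at ωB97M-V/def2-TZVP//B3LYP-D3(BJ)/def2-SVP in the gas phase. Enthalpy is the next kind, and the calculation finds a barrier that comes to 36.1 kcal/mol above the reactant at its lowest located minimum, in enthalpy at ωB97M-V/def2-TZVP//B3LYP-D3(BJ)/def2-SVP in the gas phase. Free energy comes after it, as a barrier that comes to 37.0 kcal/mol above the reactant at its lowest located minimum, in free energy (harmonic, 1 atm) at ωB97M-V/def2-TZVP//B3LYP-D3(BJ)/def2-SVP in the gas phase.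

How are the soft vibrations handled? In the treatment of low modes after Grimme, the entropy of each vibration lies between that of a harmonic oscillator and that of a free rotor, the softer the vibration the closer to the rotor, while zero-point energy and enthalpy stay harmonic. This treatment brings a barrier that comes to 36.4 kcal/mol above the reactant at its lowest located minimum, in free energy (low modes after Grimme, 1 atm) at ωB97M-V/def2-TZVP//B3LYP-D3(BJ)/def2-SVP in the gas phase.

And the standard state? The harmonic treatment then has a barrier that comes to 37.0 kcal/mol above the reactant at its lowest located minimum, in free energy (harmonic, 1 M) at ωB97M-V/def2-TZVP//B3LYP-D3(BJ)/def2-SVP in the gas phase. The treatment of low modes has a barrier that comes to 36.4 kcal/mol above the reactant at its lowest located minimum, in free energy (low modes after Grimme, 1 M) at ωB97M-V/def2-TZVP//B3LYP-D3(BJ)/def2-SVP in the gas phase.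

What do other levels make of the same geometries? One set of structures, the saddle point and the minima on both sides as optimised at B3LYP-D3(BJ)/def2-SVP, gives a barrier in electronic energy above the reactant at its lowest located minimum in the gas phase of 36.2 kcal/mol at B3LYP-D3(BJ)/def2-SVP, 34.3 kcal/mol at B3LYP-D3(BJ)/6-31G(d), 39.5 kcal/mol at M06-2X/6-311+G(d,p), 38.5 kcal/mol at PBE0-D3(BJ)/def2-TZVP and 38.0 kcal/mol at ωB97M-V/def2-TZVP.

How does each stand against the level of the geometry itself? In the calculation, set against B3LYP-D3(BJ)/def2-SVP, B3LYP-D3(BJ)/6-31G(d)//B3LYP-D3(BJ)/def2-SVP lowers the barrier, counted from the reactant at its lowest located minimum, by 1.9 kcal/mol; both barriers are in electronic energy in the gas phase. Next, set against B3LYP-D3(BJ)/def2-SVP, PBE0-D3(BJ)/def2-TZVP//B3LYP-D3(BJ)/def2-SVP raises the barrier, counted from the reactant at its lowest located minimum, by 2.3 kcal/mol; both barriers are in electronic energy in the gas phase. Then, set against B3LYP-D3(BJ)/def2-SVP, M06-2X/6-311+G(d,p)//B3LYP-D3(BJ)/def2-SVP raises the barrier, counted from the reactant at its lowest located minimum, by 3.3 kcal/mol; both barriers are in electronic energy in the gas phase.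

Where does the step lead? The step ends at a reaction energy that comes to -7.4 kcal/mol between the minima at the two ends of the path, in electronic energy at ωB97M-V/def2-TZVP//B3LYP-D3(BJ)/def2-SVP in the gas phase. The same pair of structures shows a reaction energy that comes to -7.7 kcal/mol between the minima at the two ends of the path, in electronic energy at B3LYP-D3(BJ)/def2-SVP in the gas phase.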